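Start with what sits on the reacting atoms in `C[C:9]#[N+:1][CH2-:8].C[C:6]#[C:5]c1c(F)c(F)c(F)c(F)c1F>>C[C:9]1=[N:1][CH2:8][C:5](c2c(F)c(F)c(F)c(F)c2F)=[C:6]1C`. The left partner is the nitrile ylide: C9 carries a methyl group and no hydrogen, N1 stands between C9 and C8 with the formal positive charge, and C8 is a methylene end with two hydrogens and the formal negative charge. The right partner is an alkyne with a carbon substituent at each end: C6 carries a methyl group, and C5 carries a phenyl ring with fluorine on all five of its remaining ring carbons. Two of those fluorines stand on the ring carbons directly next to the one bonded to C5. Neither alkyne carbon bears a hydrogen.

The step drawn here, read from left to right, is a 1,3-dipolar cycloaddition of a nitrile ylide to an alkyne.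

Two bonds form, both between carbons. C9-C6 joins the methyl-bearing carbon of the ylide to the methyl-bearing carbon of the alkyne. C8-C5 joins the methylene end to the alkyne carbon that holds the fluorinated ring. The drawing has no bond breaking outright. C6-C5 is drawn triple in the alkyne and double in the product. The triple bond of the ylide is drawn double in the product, still at nitrogen. C8-N1 is a single bond on both sides of the drawing, and the two formal charges are gone from the product. Counting neighbours, C5, C6 and C9 each go from two to three, and C8 goes from three to four.

The product is one five-membered ring holding a single nitrogen, and it keeps every atom of both partners. Going round it: C9, N1, C8, C5, C6, and back to C9. The ylide brings three of these ring atoms and the alkyne brings two. The ring's two double bonds are the one at nitrogen and C6-C5, with C9-C6 as the single bond between them. The two methyl groups end up on neighbouring ring carbons, C9 and C6. The fluorinated phenyl ring stands on C5, next to C8, which keeps its two hydrogens.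

Counted from the complex of the two partners, the energies are electronic, at B3LYP-D3(BJ)/def2-SVP in the gas phase; how far a bond has come is measured by the share made of its change in Wiberg bond order from end to end of the path. The step has a barrier of 9.7 kcal/mol and a reaction energy of -86.5 kcal/mol. At the saddle point C9-C6 measures 2.34 Å (bond order 0.23) and C8-C5 measures 2.64 Å (bond order 0.15). On the mean the two forming bonds have come 18% of their way at the saddle point; the 207 steps of its class computed alike show a median of 19%, eight of ten between 16% and 20%: this step lies inside that span. Of these steps the half with a reaction energy of -86.8 kcal/mol or under has its saddle points at a median of 18%, the other half at 19%: within a point of each other: in this class the two halves do not part; this step is of the less downhill half. Three classes computed alike, in the order of their median reaction energies, each with that median and with the median of how far the bonds have come at its saddle points: this step's own class, 207 steps: -86.8 kcal/mol, 19%; 179 steps of the kind a [4+2] cycloaddition of an alpha-oxoketene with a carbonyl compound to a 1,3-dioxin-4-one: -23.6 kcal/mol, 23%; 78 steps of the kind a selenoxide syn elimination: -6.5 kcal/mol, 46%. On a next step of this step's class allow for 3 points to either side of the class's median: eight of ten or more of its steps lie within that.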